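Bonds to make and break in `CC(C)=[S:2].Clc1ccc([C:8](=[O:1])[O:6][OH:3])cc1>>CC(C)=[S:2]=[O:3].Clc1ccc([C:8]([OH:1])=[O:6])cc1`: S2-O3 forms, H3-O1 forms, O3-H3 breaks and O3-O6 breaks. That makes two new bonds and two lost ones. Reading the drawing, O3 sits between O6 and H3 in the peracid; on the right O3 stands on S2 and the former H3 stands on O1. Both O1 and O6 stay on C8. O6-C8 rises to a double bond and C8-O1 drops to a single bond, a swap inside the carboxyl group. The chlorinated benzene ring on C8 and the two methyl groups stay as drawn. The step drawn here, read from left to right, is an oxidation of a thiocarbonyl compound at sulfur to a sulfine (a thiocarbonyl oxide) by a peracid.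

The saddle point and the minima on both sides were optimised at B3LYP-D3(BJ)/def2-SVP in gas phase. Every other level in these notes is a single point on those geometries. Open for me: how high is the barrier at each level, what is the reaction energy at each, and how far does each barrier lie from the number at the geometry's own level?

What follows is electronic energy at B3LYP-D3(BJ)/def2-SVP in the gas phase wherever nothing else is named, with each barrier counted from the separated molecules. My starting number is a 4.5 kcal/mol barrier in electronic energy above the separated molecules at B3LYP-D3(BJ)/def2-SVP in the gas phase. The next single point gives a 7.6 kcal/mol barrier in electronic energy above the separated molecules at B3LYP/6-31G(d)//B3LYP-D3(BJ)/def2-SVP in the gas phase. Then comes a 4.6 kcal/mol barrier in electronic energy above the separated molecules at B3LYP-D3(BJ)/6-31G(d)//B3LYP-D3(BJ)/def2-SVP in the gas phase. Moving on to another functional, I note an 8.1 kcal/mol barrier in electronic energy above the separated molecules at PBE0-D3(BJ)/def2-SVP//B3LYP-D3(BJ)/def2-SVP in the gas phase. After that stands an 18.0 kcal/mol barrier in electronic energy above the separated molecules at M06-2X/6-31G(d)//B3LYP-D3(BJ)/def2-SVP in the gas phase. The last entry for the barrier is a 12.7 kcal/mol barrier in electronic energy above the separated molecules at ωB97X-D/6-311+G(d,p)//B3LYP-D3(BJ)/def2-SVP in the gas phase.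

Now the reaction energies, in the same order. The step has a reaction energy of -40.1 kcal/mol in electronic energy between the separate, relaxed molecules of the two sides at B3LYP-D3(BJ)/def2-SVP in the gas phase, and next a reaction energy of -38.0 kcal/mol in electronic energy between the separate, relaxed molecules of the two sides at B3LYP/6-31G(d)//B3LYP-D3(BJ)/def2-SVP in the gas phase. The following two entries are a reaction energy of -38.3 kcal/mol in electronic energy between the separate, relaxed molecules of the two sides at B3LYP-D3(BJ)/6-31G(d)//B3LYP-D3(BJ)/def2-SVP in the gas phase and a reaction energy of -41.5 kcal/mol in electronic energy between the separate, relaxed molecules of the two sides at PBE0-D3(BJ)/def2-SVP//B3LYP-D3(BJ)/def2-SVP in the gas phase. To finish this part, I have a reaction energy of -37.4 kcal/mol in electronic energy between the separate, relaxed molecules of the two sides at M06-2X/6-31G(d)//B3LYP-D3(BJ)/def2-SVP in the gas phase and a reaction energy of -41.9 kcal/mol in electronic energy between the separate, relaxed molecules of the two sides at ωB97X-D/6-311+G(d,p)//B3LYP-D3(BJ)/def2-SVP in the gas phase.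

Back to the barrier, level by level, for the shifts. To begin, set against B3LYP-D3(BJ)/def2-SVP, B3LYP/6-31G(d)//B3LYP-D3(BJ)/def2-SVP raises the barrier, counted from the separated molecules, by 3.1 kcal/mol, both in electronic energy in the gas phase. Next, set against B3LYP-D3(BJ)/def2-SVP, B3LYP-D3(BJ)/6-31G(d)//B3LYP-D3(BJ)/def2-SVP moves the barrier, counted from the separated molecules, by 0.1 kcal/mol, which counts as about the same, both in electronic energy in the gas phase. Third in line, set against B3LYP-D3(BJ)/def2-SVP, PBE0-D3(BJ)/def2-SVP//B3LYP-D3(BJ)/def2-SVP raises the barrier, counted from the separated molecules, by 3.6 kcal/mol, both in electronic energy in the gas phase. Fourth, set against B3LYP-D3(BJ)/def2-SVP, M06-2X/6-31G(d)//B3LYP-D3(BJ)/def2-SVP raises the barrier, counted from the separated molecules, by 13.5 kcal/mol, both in electronic energy in the gas phase. And to end the notes, set against B3LYP-D3(BJ)/def2-SVP, ωB97X-D/6-311+G(d,p)//B3LYP-D3(BJ)/def2-SVP raises the barrier, counted from the separated molecules, by 8.2 kcal/mol, both in electronic energy in the gas phase. Outside that comparison, ωB97M-V/def2-TZVP, which benchmarks usually find more accurate, gives this step a reaction energy of -51.5 kcal/mol on the same geometries.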